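`C/[N:5]=[N+:9](\C)[N-:3]c1ccccc1.C[C:7]#[CH:4]>>C[N:5]1[N:9](C)[N:3](c2ccccc2)[CH:4]=[C:7]1C`

`C/[N:5]=[N+:9](\C)[N-:3]c1ccccc1Cl.C[C:7]#[CH:4]>>C[N:5]1[N:9](C)[N:3](c2ccccc2Cl)[CH:4]=[C:7]1C`

The two reactions shown share their class: either one, taken from left to right as drawn, is a 1,3-dipolar cycloaddition of an azimine to an alkyne.

Both reactions share the alkyne, with a methyl group on C7 and a hydrogen on C4, and the three-nitrogen chain N5-N9-N3, with a methyl group on N5 and another on N9. On the left-hand side of the phenyl member stand two separate molecules: the open-chain azimine, with a double bond N5-N9, a formal positive charge on N9 and a formal negative charge on N3, and the alkyne, whose C7-C4 is a triple bond. The left-hand side of the 2-chlorophenyl member has the same two molecules, apart from the aryl group on N3. On the right-hand side of each stands one molecule, a neutral ring of five atoms: N5, N9, N3, C4 and C7. The right-hand side has two bonds that the left-hand side has not: N5-C7 forms and N3-C4 forms, and these close the ring. N5-N9 drops to a single bond, and C7-C4 is a double bond in the ring. No bond between two atoms is gone. The changed group is the aryl group: a phenyl ring in the phenyl member, a 2-chlorophenyl ring in the 2-chlorophenyl member. On both sides it sits on N3, an atom that gains a bond. Its ring carbon bound to N3 stands next to that atom, and the chlorine sits on the neighbouring ring carbon, further off from N3.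

The level B3LYP-D3(BJ)/def2-SVP and the gas phase are common to the four reaction energies; lower means further towards the negative; at 1.0 kcal/mol or less apart, two reaction energies are too close to call; the structures of reactants and products were optimised once, at B3LYP-D3(BJ)/def2-SVP, and their harmonic frequencies come from that level too; a reaction energy is, for both members, the difference between the separate, relaxed molecules of the two sides, left-hand side subtracted from right-hand side; the conditions behind a free energy are an ideal gas at 1 atm for each molecule, and 298.15 K; a product that is one molecule has less free motion than the two reactants had, and only the free energy counts that loss of entropy. The phenyl member has a reaction energy of -65.6 kcal/mol in electronic energy, the 2-chlorophenyl member one of -55.3 kcal/mol; the phenyl member's reaction energy is the lower of the two, by 10.3 kcal/mol. Taken in free energy, the reaction energy is -49.3 kcal/mol in the phenyl member's case and -38.9 kcal/mol in the 2-chlorophenyl member's; the two differ by 10.4 kcal/mol, with the phenyl member the lower. Subtracting the phenyl member's reaction energy from the 2-chlorophenyl member's gives the energy of a formal exchange: the 2-chlorophenyl member's reaction forwards, the phenyl member's backwards. From electronic energy to free energy, +16.3 kcal/mol is the shift of the phenyl member's reaction energy and +16.4 kcal/mol that of the 2-chlorophenyl member's; with its sign, the difference is +10.3 kcal/mol before and +10.4 kcal/mol after the change, 0.1 kcal/mol apart. The count for this class covers 570 pairs built from 377 reactions: the median shift of a reaction energy is 17.1 kcal/mol in size, the median change of a difference 0.7 kcal/mol; eight in ten differences change by 1.3 kcal/mol or less; for the 447 pairs that can be ranked in electronic energy, the ranking in free energy is the same in 418, reversed in 1 and too close to call in 28; this pair was itself counted. Looking ahead to the next pair of this class, the difference in free energy can be put equal to the one in electronic energy, a rule that is off by 1.3 kcal/mol or less eight times out of ten; the ranking is kept in 418 of 447 ranked pairs; for a single reaction energy the median shift is 17.1 kcal/mol, two times the difference's 0.7 kcal/mol or more; the 1.3 kcal/mol reflects how the differences scatter, not how accurate the harmonic treatment is. This pair's own difference changes by 0.1 kcal/mol between the two settings, within the rule's 1.3 kcal/mol; the ranking is the same both times: the phenyl member lies lower in electronic energy and in free energy.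

How often such an estimate holds was counted on some computed cases of the class; for further cases it may hold less often.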